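Exam question: trace the step `[CH:2]#[N+:5][CH2-:4].C/[CH:9]=[CH:6]\C1CCCC1>>C[C@@H:9]1[CH:2]=[N:5][CH2:4][C@@H:6]1C1CCCC1` from the reactant end of its path to the product end, and state where its transition state lies and how high its barrier is.

Start with what the drawing shows. In `[CH:2]#[N+:5][CH2-:4]`, C2 carries a single hydrogen and is triply bonded to N5, the atom with the formal positive charge; C4 is a methylene end with the formal negative charge, bonded to N5 on the other side. So the three atoms C2, N5 and C4 form a chain with a carbon at each end, and neither end carries a carbon substituent. In `C/[CH:9]=[CH:6]\C1CCCC1`, C9 and C6 are the two carbons of the double bond. C9 bears a methyl group, and C6 bears a cyclopentyl group. The drawing pairs the ends of the two molecules: C2 meets C9, and C4 meets C6. Two bonds form, C2-C9 and C4-C6, C2-N5 drops from a triple to a double bond, and C9-C6 drops to a single bond. In the product `C[C@@H:9]1[CH:2]=[N:5][CH2:4][C@@H:6]1C1CCCC1`, the methyl group stands next to C2 and the cyclopentyl group next to C4, and N5 keeps both of its carbon neighbours. The new ring of the product has five atoms. C9 and C6, neighbours in that ring, carry stereo marks as drawn.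

As drawn, from left to right, this step is a 1,3-dipolar cycloaddition of a nitrile ylide to an alkene.

Two conventions come in before any number. Here the level is B3LYP-D3(BJ)/def2-SVP in the gas phase, energies are told in electronic energy and a barrier is measured from the complex of the two partners, save where something else is named. By bond order is meant the Wiberg bond order in the IAO basis.

Where does the transition state lie? The transition state is reached at 34% of the stretch of the path in which the bonds change. The atoms to look at there are C2, C9, C4 and C6: 34% into the stretch of the path in which the bonds change, the electronic energy at B3LYP-D3(BJ)/def2-SVP in the gas phase stands at 11.6 kcal/mol above the complex of the two partners; C2-C9 is 2.39 Å long (bond order 0.25), C4-C6 is 2.47 Å long (0.25).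

How high is the barrier? The calculation gives a barrier of 11.6 kcal/mol in electronic energy above the complex of the two partners at B3LYP-D3(BJ)/def2-SVP in the gas phase. Beside it stands a barrier of 13.5 kcal/mol in electronic energy above the complex of the two partners at ωB97M-V/def2-TZVP//B3LYP-D3(BJ)/def2-SVP in the gas phase.

How far have the two forming bonds come at the saddle point? At the transition state the two forming bonds stand, on average, at 25% of their change in bond order; under 40% counts as early and over 60% as late, so it is early; the per cent of the stretch measures something else, the place on the way. The path has a single stage.

The bonds to read now are C2-C9 and C4-C6: 97% into the stretch of the path in which the bonds change, the electronic energy at B3LYP-D3(BJ)/def2-SVP in the gas phase stands at 46.8 kcal/mol below the complex of the two partners; C2-C9 is 1.66 Å long (bond order 0.93), C4-C6 is 1.79 Å long (0.91).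

From the point at 97% of that stretch the energy has 17.7 kcal/mol yet to fall to the minimum at the product end of the path. The step carries a -64.5 kcal/mol reaction energy in electronic energy between the minima at the two ends of the path at B3LYP-D3(BJ)/def2-SVP in the gas phase. With the geometries unchanged, a better level, ωB97M-V/def2-TZVP, gives this step a reaction energy of -72.0 kcal/mol.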